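How high is the barrier of the step `C[N:7]=[N+:6]=[N-:2].Fc1cc(F)cc([C:8]#[CH:1])c1>>C[n:7]1[n:6][n:2][c:8](-c2cc(F)cc(F)c2)[cH:1]1`, and which number does the word barrier stand for?

In the azide, N7 carries the methyl group, N6 is the central nitrogen and N2 is the free terminus. In the alkyne, C8 carries the difluorophenyl ring and C1 carries only hydrogen. N7-C1 and N2-C8 form, so a ring closes with the methyl group on N7 and the aryl ring on C8.

The step drawn here, read from left to right, is a 1,3-dipolar cycloaddition of an azide to an alkyne.

The forecaster assumed that the barrier would be that of an unactivated azide and alkyne pairing. It mistook N2 for the nucleophilic end, which in an azide is the substituted nitrogen, and reasoned that N2 would seek C8. It reasoned that the two fluorine atoms would make the ring electron-poor and that this would trim the barrier. The forecaster judged that keeping the aryl ring away from the methylated nitrogen would trim it further. The forecaster expected a strongly exothermic step. It reasoned that the triple bond and the azide would give way to a triazole with two new sigma bonds. It expected the aryl conjugation to stay in place.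

The level is ωB97M-V/def2-TZVP//B3LYP-D3(BJ)/def2-SVP in the gas phase and the energies are given in electronic energy, unless something else is named; a barrier is counted from the separated molecules. The calculation gives a barrier of 19.9 kcal/mol in electronic energy above the separated molecules at ωB97M-V/def2-TZVP//B3LYP-D3(BJ)/def2-SVP in the gas phase. Concerning the height of the saddle point, the blind forecast of 23.0 kcal/mol for the barrier in electronic energy above the separated molecules at ωB97M-V/def2-TZVP//B3LYP-D3(BJ)/def2-SVP in the gas phase lies 3.1 kcal/mol over the calculated value.

Now the kind of energy. With zero-point energy included, the step has a barrier of 20.6 kcal/mol in electronic energy with zero-point energy above the separated molecules at ωB97M-V/def2-TZVP//B3LYP-D3(BJ)/def2-SVP in the gas phase. The enthalpy of activation is the enthalpy difference between the saddle point and the separated molecules, which adds thermal corrections and the pressure-volume term to the electronic energy with zero-point energy. For this quantity the step has a barrier of 20.3 kcal/mol in enthalpy above the separated molecules at ωB97M-V/def2-TZVP//B3LYP-D3(BJ)/def2-SVP in the gas phase. Free energy comes next, and harmonic modes give a barrier of 31.7 kcal/mol in free energy (harmonic, 1 atm) above the separated molecules at ωB97M-V/def2-TZVP//B3LYP-D3(BJ)/def2-SVP in the gas phase. Treating the low modes after Grimme gives a barrier of 32.9 kcal/mol in free energy (low modes after Grimme, 1 atm) above the separated molecules at ωB97M-V/def2-TZVP//B3LYP-D3(BJ)/def2-SVP in the gas phase. Changing the standard state gives a barrier of 29.8 kcal/mol in free energy (harmonic, 1 M) above the separated molecules at ωB97M-V/def2-TZVP//B3LYP-D3(BJ)/def2-SVP in the gas phase. With the low modes after Grimme, the same change gives a barrier of 31.0 kcal/mol in free energy (low modes after Grimme, 1 M) above the separated molecules at ωB97M-V/def2-TZVP//B3LYP-D3(BJ)/def2-SVP in the gas phase.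

The level of theory is the next thing to vary: on the geometries optimised at B3LYP-D3(BJ)/def2-SVP, the saddle point's and those of the minima on both sides, the barrier in electronic energy above the separated molecules in the gas phase comes to 14.5 kcal/mol at B3LYP-D3(BJ)/def2-SVP, 19.6 kcal/mol at M06-2X/6-311+G(d,p), 17.4 kcal/mol at PBE0-D3(BJ)/def2-TZVP, 20.0 kcal/mol at ωB97X-D/6-311+G(d,p) and 19.9 kcal/mol at ωB97M-V/def2-TZVP. Measured from the geometry's own level, in electronic energy in the gas phase, the change from B3LYP-D3(BJ)/def2-SVP to PBE0-D3(BJ)/def2-TZVP//B3LYP-D3(BJ)/def2-SVP raises the barrier, counted from the separated molecules, by 2.9 kcal/mol. Likewise, in electronic energy in the gas phase, the change from B3LYP-D3(BJ)/def2-SVP to M06-2X/6-311+G(d,p)//B3LYP-D3(BJ)/def2-SVP raises the barrier, counted from the separated molecules, by 5.1 kcal/mol. The third comparison runs the same way: in electronic energy in the gas phase, the change from B3LYP-D3(BJ)/def2-SVP to ωB97X-D/6-311+G(d,p)//B3LYP-D3(BJ)/def2-SVP raises the barrier, counted from the separated molecules, by 5.5 kcal/mol.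

Solvent models come last: going from the gas phase to a conductor-like polarizable continuum model of acetonitrile at B3LYP-D3(BJ)/def2-SVP, in electronic energy, raises the barrier, counted from the separated molecules, by 1.5 kcal/mol, while going from the gas phase to the SMD (solvation model based on density) continuum model of acetonitrile at B3LYP-D3(BJ)/def2-SVP, in electronic energy, moves the barrier, counted from the separated molecules, by 0.3 kcal/mol, which counts as about the same. For the other solvent, going from the gas phase to a conductor-like polarizable continuum model of toluene at B3LYP-D3(BJ)/def2-SVP, in electronic energy, moves the barrier, counted from the separated molecules, by 0.9 kcal/mol, which counts as about the same, while going from the gas phase to the SMD (solvation model based on density) continuum model of toluene at B3LYP-D3(BJ)/def2-SVP, in electronic energy, moves the barrier, counted from the separated molecules, by 0.4 kcal/mol, which counts as about the same.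

The step ends at the product `Cn1cc(-c2cc(F)cc(F)c2)nn1`. The path shows a reaction energy of -73.5 kcal/mol in electronic energy between the minima at the two ends of the path at ωB97M-V/def2-TZVP//B3LYP-D3(BJ)/def2-SVP in the gas phase. It also shows a reaction energy of -71.8 kcal/mol in electronic energy between the minima at the two ends of the path at B3LYP-D3(BJ)/def2-SVP in the gas phase. The separate molecules show a reaction energy of -77.0 kcal/mol in electronic energy between the separate, relaxed molecules of the two sides at ωB97M-V/def2-TZVP//B3LYP-D3(BJ)/def2-SVP in the gas phase. The blind forecast of -62.0 kcal/mol for the reaction energy in electronic energy between the separate, relaxed molecules of the two sides at ωB97M-V/def2-TZVP//B3LYP-D3(BJ)/def2-SVP in the gas phase lies 15.0 kcal/mol over the calculated value.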